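`[CH2:6]=[O+:1][O-:9].CC(=O)/[CH:3]=[CH:4]/Cl`

Two bonds have to be made: C6-C4 forms and O9-C3 forms. No bond of the drawn structures is broken outright. C6-O1 drops to a single bond, and C4-C3 drops to a single bond as well. The whole change reads `[CH2:6]=[O+:1][O-:9].CC(=O)/[CH:3]=[CH:4]/Cl>>CC(=O)[C@H:3]1[O:9][O:1][CH2:6][C@@H:4]1Cl`.

What are the two partners? One is `[CH2:6]=[O+:1][O-:9]`, a chain of three atoms with a methylene end at C6, a formal positive charge on O1 and a formal negative charge on O9. The other is `CC(=O)/[CH:3]=[CH:4]/Cl`, an alkene in which C3 bears the acetyl group and C4 bears the chlorine atom.

What comes out? The product `CC(=O)[C@H:3]1[O:9][O:1][CH2:6][C@@H:4]1Cl` holds a ring of five atoms, in which two oxygen atoms stand next to each other. The acetyl group and the chlorine atom sit on neighbouring ring carbons. The computed transition state has the endo shape, with the enone s-cis.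

Three things are open. Where on the path does the transition state lie? Do the bond changes come in a single sweep or with a pause between them? How high is the barrier?

A word on the measures used is needed at this stage: by bond order is meant the Wiberg bond order in the IAO basis, by charge the IAO charge. For the energies, the level is B3LYP-D3(BJ)/def2-SVP in the gas phase and the energies are given in electronic energy, unless something else is named; a barrier is counted from the complex of the two partners.

Where is the top of the path? In the calculation, the transition state comes at 23% of the stretch of the path in which the bonds change. As to its character, judged by how far the bond changes have come, the transition state is early.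

What do the two contacts between the partners look like at that place? The thing to look at is the pair of distances from the ends of the three-atom chain to the two alkene carbons: at 23% of the stretch of the path in which the bonds change the electronic energy at B3LYP-D3(BJ)/def2-SVP in the gas phase is 1.4 kcal/mol above the complex of the two partners, with C6-C4 at 2.37 Å (bond order 0.24), O9-C3 at 2.35 Å (0.18).

How high is that point as a barrier? The path's own level gives a barrier in electronic energy above the complex of the two partners at B3LYP-D3(BJ)/def2-SVP in the gas phase that comes to 1.4 kcal/mol. A single-point energy on the same geometry yields a barrier in electronic energy above the complex of the two partners at ωB97M-V/def2-TZVP//B3LYP-D3(BJ)/def2-SVP in the gas phase that comes to 2.7 kcal/mol.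

Is there a pause between the bond changes on the way to the ring? On this, along the path the bonds change in one stage. The midpoint of each new bond can be located on its own scale. For the carbon-carbon contact, C6-C4 is half changed at 45% of the stretch of the path in which the bonds change. For the oxygen-carbon contact, O9-C3 is half changed at 56% of that stretch.

What remains is the product end of the path. There the ring is the thing to inspect, with its two new links and the energy that goes with them: at 98% of the stretch of the path in which the bonds change the electronic energy at B3LYP-D3(BJ)/def2-SVP in the gas phase is 45.8 kcal/mol below the complex of the two partners, with C6-C4 at 1.56 Å (bond order 0.96), O9-C3 at 1.57 Å (0.87).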